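Does `C[N:1]=[C:8]=NC(F)(F)F.[O:3]=[CH:4][OH:7]>>C[NH:1]/[C:8](=N/C(F)(F)F)[O:3][CH:4]=[O:7]` make and break its bonds in one stage or in several?

As drawn, from left to right, this step is an addition of a carboxylic acid to a carbodiimide over a ring of six, giving the O-acylisourea. Partner A is `C[N:1]=[C:8]=NC(F)(F)F`, which bears N1 and C8, and partner B is `[O:3]=[CH:4][OH:7]`, which bears O3, C4, H7 and O7.

Reading off the drawing: N1 carries the methyl group, the other nitrogen of partner A carries the trifluoromethyl group, and C8 sits between the two nitrogens. In partner B, O3 is the carbonyl oxygen and O7 is the hydroxyl oxygen holding H7, both on C4. Two bonds form, N1-H7 and C8-O3, and O7-H7 breaks. C4-O7 rises to a double bond. O3-C4 drops to a single bond. N1-C8 drops to a single bond. The nitrogen with the trifluoromethyl group keeps its double bond to C8 in the product. The oxygen that ends up on C8 is O3 and the hydrogen leaves from O7, so the two oxygens of partner B have different jobs.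

Open points for me: does partner A give electrons to partner B, or the reverse? And what happens to H7 while C8-O3 forms?

A note on terms: by bond order is meant the Wiberg bond order in the IAO basis, by charge the IAO charge, at B3LYP-D3(BJ)/def2-SVP. Electrons next. The gap from the HOMO of partner A to the LUMO of partner B at B3LYP-D3(BJ)/def2-SVP, 7.8 eV, and the gap from the HOMO of partner B to the LUMO of partner A at B3LYP-D3(BJ)/def2-SVP, 7.9 eV, are about the same. The transition state carries a net charge of -0.01 e on partner A at the transition state and a net charge of 0.01 e on partner B at the transition state.

Now the geometry. The optimised structure has N1-H7 at 1.34 Å and C8-O3 at 1.90 Å and O7-H7 at 1.16 Å at the transition state. For comparison, the ends of the path have O7-H7 measuring 0.99 Å at the reactant end of the path and N1-H7 measuring 1.02 Å at the product end of the path.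

How far has each bond come? At the transition state, N1-H7, C8-O3 and O7-H7 are about equally far along, and on average the three forming and breaking bonds stand at 39% of their change in bond order at the transition state. Where between reactant and product does that put this structure? The transition state is early. For H7, along the path O7-H7 and N1-H7 change together. Over the whole step, along the path the bonds change in one stage.

What moves at the saddle point? The transition state has a single imaginary frequency of 966i cm-1. Of the stretching of the three forming and breaking bonds in the imaginary mode, N1-H7 makes up 53%. Of the stretching of the three forming and breaking bonds in the imaginary mode, O7-H7 makes up 45%.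

How high is the climb to this point? What follows is electronic energy at ωB97M-V/def2-TZVP on geometries from B3LYP-D3(BJ)/def2-SVP in the gas phase, with each barrier counted from the complex of the two partners, wherever nothing else is named. The calculation gives a barrier of 17.3 kcal/mol above the complex of the two partners, in electronic energy at ωB97M-V/def2-TZVP//B3LYP-D3(BJ)/def2-SVP in the gas phase. And where does the step end? It ends with a -15.5 kcal/mol reaction energy between the minima at the two ends of the path, in electronic energy at ωB97M-V/def2-TZVP//B3LYP-D3(BJ)/def2-SVP in the gas phase.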